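`C[CH2:3][OH:1].FC(F)(F)c1ccc(C[CH:9]=[O:6])cc1`

In the reactants as drawn, C3 of the alcohol carries a methyl group, the hydrogen H3 and the oxygen O1, and O1 carries the hydrogen H1. In the partner, C9 is a carbonyl carbon double-bonded to O6, and a methylene group links C9 to a benzene ring that bears a trifluoromethyl group. The step as drawn is `C[CH2:3][OH:1].FC(F)(F)c1ccc(C[CH:9]=[O:6])cc1>>C[CH:3]=[O:1].FC(F)(F)c1ccc(C[CH2:9][OH:6])cc1`. As drawn, from left to right, this step is an uncatalysed transfer of two hydrogens from an alcohol to a carbonyl group.

Reading across the arrow, H3 moves from C3 to C9 and H1 moves from O1 to O6. H3-C9 and H1-O6 form, while H3-C3 and O1-H1 break. C3-O1 gains double-bond character and C9-O6 drops to a single bond.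

From the structures alone, the forecaster reasoned that both hydrogens would move through a single transition state. The forecaster reasoned that no metal or acid would polarize the carbonyl group, and it expected a barrier to match. It argued that the step should be close to thermoneutral and that H3 would pass between two carbons of similar character. The forecaster concluded that H3-C3 and H3-C9 should change together, and it expected a central transition state on a path of one stage.

Now to the path itself. Unless something else is named, an energy here is an electronic energy at B3LYP-D3(BJ)/def2-SVP in the gas phase and a barrier is counted from the complex of the two partners. Throughout, by bond order is meant the Wiberg bond order in the IAO basis. Start with H3 and H1 and the atoms on either side of them. Once 5% of the stretch of the path in which the bonds change lies behind, the electronic energy at B3LYP-D3(BJ)/def2-SVP in the gas phase has come to 11.7 kcal/mol above the complex of the two partners; H3-C9 measures 1.86 Å (bond order 0.06), H1-O6 measures 1.66 Å (0.10), H3-C3 measures 1.11 Å (0.87), O1-H1 measures 0.98 Å (0.77).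

Where does the transition state lie? The transition state is reached at 52% of the stretch of the path in which the bonds change. How do H3 and H1 stand between their partners at that saddle point? Once 52% of the stretch of the path in which the bonds change lies behind, the electronic energy at B3LYP-D3(BJ)/def2-SVP in the gas phase has come to 28.8 kcal/mol above the complex of the two partners; H3-C9 measures 1.33 Å (bond order 0.48), H1-O6 measures 1.23 Å (0.40), H3-C3 measures 1.36 Å (0.45), O1-H1 measures 1.16 Å (0.47). The blind forecast that the transition state would be central holds: judged by how far the bond changes have come at the transition state, 49% on average (under 40% early, over 60% late), the transition state is central; the per cent of the stretch says where it lies on the way, which is another measure.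

Do the two bonds that break, H3-C3 and O1-H1, change together or one after the other? Along the path H3-C3 and O1-H1 change together. For the two bonds at H3, at the transition state, H3-C3 and H3-C9 are about equally far along. For the two bonds at H1, at the transition state, H1-O6 and O1-H1 are about equally far along. Concerning the timing of H3-C3 and H3-C9, the blind forecast that the two bonds would change together along the path is left without a verdict here.

How high is the saddle point? The calculation gives a 34.2 kcal/mol barrier in electronic energy above the complex of the two partners at ωB97M-V/def2-TZVP//B3LYP-D3(BJ)/def2-SVP in the gas phase. Beside it stands a 28.8 kcal/mol barrier in electronic energy above the complex of the two partners at B3LYP-D3(BJ)/def2-SVP in the gas phase. The blind forecast of 42.0 kcal/mol for the barrier in electronic energy above the complex of the two partners at B3LYP-D3(BJ)/def2-SVP in the gas phase came out 13.2 kcal/mol too high. For the profile as a whole, the blind forecast that the path would run in one stage holds: the path runs in one stage.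

Past the saddle point, look again at H3 and H1. Once 94% of the stretch of the path in which the bonds change lies behind, the electronic energy at B3LYP-D3(BJ)/def2-SVP in the gas phase has come to 9.7 kcal/mol above the complex of the two partners; H3-C9 measures 1.11 Å (bond order 0.88), H1-O6 measures 0.98 Å (0.75), H3-C3 measures 1.86 Å (0.06), O1-H1 measures 1.58 Å (0.12). The path goes on beyond the point at 94% of that stretch: the energy there is still 14.3 kcal/mol above the minimum at the product end of the path. The step has a reaction energy that comes to -4.6 kcal/mol in electronic energy between the minima at the two ends of the path at B3LYP-D3(BJ)/def2-SVP in the gas phase.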